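Two bonds have to break in `CC[C@@:8]1(c2ccco2)[CH2:5][C:2](=O)[O:1]1>>CC[C:8](c1ccco1)=[CH2:5].O=[C:2]=[O:1]`, and they are C5-C2 and C8-O1. C5-C8 rises to a double bond, and O1-C2 rises to a double bond. As drawn, from left to right, this step is a loss of carbon dioxide from a beta-lactone ([2+2] cycloreversion to an alkene).

Start with the reactant, `CC[C@@:8]1(c2ccco2)[CH2:5][C:2](=O)[O:1]1`. It holds a four-membered ring. Going round that ring, O1 is bonded to C2, C2 to C5, C5 to C8, and C8 back to O1. C2 is the carbonyl carbon and carries a second oxygen outside the ring. C5 is a methylene carbon with two hydrogens. C8 carries an ethyl group and a furan ring, which is attached through the carbon next to the furan oxygen; with O1 and C5 that makes four different groups on C8.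

All four of these bonds are bonds of this ring, and the ring is cut across two opposite sides. C5 and C8 stay bonded and leave as the alkene `[CH2:5]=[C:8](CC)c1ccco1`, with a methylene end at C5 and the ethyl group and furan ring on C8. C2 and O1 stay bonded, and with the carbonyl oxygen they leave as `O=[C:2]=[O:1]`. In the alkene, C5 has three neighbours, its two hydrogens and C8, and C8 has three as well: C5, the ethyl group and the furan ring. C2 ends up with its two oxygens alone.

Following this cut along the path takes two conventions. What follows is electronic energy at B3LYP-D3(BJ)/def2-SVP in the gas phase wherever nothing else is named, with each barrier counted from the minimum at the reactant end of the path. Bond orders are Wiberg bond orders in the IAO basis.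

Where does the transition state lie? The stretch in which the bonds change is the place to look, and the atoms to watch there are the two pairs that must part, C5 with C2 and C8 with O1. In the calculation, at 51% of the stretch of the path in which the bonds change the electronic energy at B3LYP-D3(BJ)/def2-SVP in the gas phase is 24.1 kcal/mol above the minimum at the reactant end of the path, with C5-C2 at 1.64 Å (bond order 0.76), C8-O1 at 2.28 Å (0.18). The transition state comes at 55% of the stretch of the path in which the bonds change. Judged by how far the bond changes have come, the transition state is central.

How high is the step? The path has a barrier in electronic energy above the minimum at the reactant end of the path at B3LYP-D3(BJ)/def2-SVP in the gas phase that comes to 24.4 kcal/mol. Beside it stands a barrier in electronic energy above the minimum at the reactant end of the path at ωB97M-V/def2-TZVP//B3LYP-D3(BJ)/def2-SVP in the gas phase that comes to 32.6 kcal/mol.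

Do the two breaking bonds go together, or one after the other? Each of the two can be placed on the stretch by its own progress. C8-O1 reaches half of its change at 33% of the stretch of the path in which the bonds change, and C5-C2 reaches half of its change at 66% of that stretch. Along the path C5-C2 lags behind C8-O1.

What remains of the links between the two fragments? Past the transition state the same pairs of atoms are the ones to look at, C5 with C2 and C8 with O1. In the computed path, at 96% of the stretch of the path in which the bonds change the electronic energy at B3LYP-D3(BJ)/def2-SVP in the gas phase is 2.5 kcal/mol above the minimum at the reactant end of the path, with C5-C2 at 2.23 Å (bond order 0.11), C8-O1 at 2.54 Å (0.01). The point at 96% of that stretch is not the path's end: its energy stands 18.9 kcal/mol above the minimum at the product end of the path. The calculation gives a reaction energy in electronic energy between the minima at the two ends of the path at B3LYP-D3(BJ)/def2-SVP in the gas phase that comes to -16.4 kcal/mol.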